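Take the two partners as drawn. In `Br[c:2]1[cH:9][cH:7][cH:1]o1` a bromine stands on C2, one of the two ring carbons that gain a new bond, and C1, the other one, carries a hydrogen. The second partner, `[CH2:5]=[C:4](F)C(=O)OC`, has a bare methylene end at C5, and C4 bears both the ester group and a fluorine. Two bonds form, C2-C5 and C1-C4. What changes in the other member? You swap that fluorine for chlorine, giving `[CH2:5]=[C:4](Cl)C(=O)OC`. The change stands directly on C4, an atom that gains a bond.

What would you say from the structures alone? The forecaster reasoned that the lone pairs of fluorine would push electron density back into the double bond. That back-donation should offset the pull of the ester group. The forecaster thought that chlorine would donate much less and would be easier to polarize. It expected the chloro partner to be the more electron-poor of the two. The forecaster concluded that the chloro member would have the lower barrier, and it guessed a size for the gap.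

Energies are given in electronic energy at ωB97M-V/def2-TZVP//B3LYP-D3(BJ)/def2-SVP in the gas phase, unless something else is named, and a barrier is counted from the separated molecules. The blind forecast that the chloro member would have the lower barrier holds: the barrier in electronic energy above the separated molecules at ωB97M-V/def2-TZVP//B3LYP-D3(BJ)/def2-SVP in the gas phase for the fluoro member, 19.7 kcal/mol, is higher than that for the chloro member, 18.1 kcal/mol. As for the gap, the blind forecast of 1.5 kcal/mol for the gap by which the chloro member would lie below the other, both barriers taken in electronic energy above the separated molecules at ωB97M-V/def2-TZVP//B3LYP-D3(BJ)/def2-SVP in the gas phase, came out 0.1 kcal/mol too small, which counts as a hit. Read from one member to the other, the barrier in electronic energy above the separated molecules at ωB97M-V/def2-TZVP//B3LYP-D3(BJ)/def2-SVP in the gas phase of the chloro member lies 1.6 kcal/mol below that of the fluoro member.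

Which bond do you look at now? C1-C4, the one that closes on the changed atom. A word on terms: by bond order is meant the Wiberg bond order in the IAO basis, by charge the IAO charge, at B3LYP-D3(BJ)/def2-SVP. Here the share of its change in bond order that C1-C4 has made at the transition state of the chloro member, 29%, is smaller than that at the transition state of the fluoro member, 35%. At the transition state of the chloro member, C1-C4 is less advanced than C2-C5.

And C2-C5, with the charges on C2 and C1? The two members are about the same in the share of its change in bond order that C2-C5 has made, the charge on C2 and the charge on C1, all at the transition state.

That leaves the two carbons of the original double bond. The charge on C4 at the transition state of the fluoro member, 0.20 e, is more positive than that at the transition state of the chloro member, -0.11 e, and the charge on C5 at the transition state of the fluoro member, -0.29 e, is more negative than that at the transition state of the chloro member, -0.26 e.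

Where on the path do these saddle points stand? The transition state is central in both members. And where does the step end? The reaction energy in electronic energy between the separate, relaxed molecules of the two sides at ωB97M-V/def2-TZVP//B3LYP-D3(BJ)/def2-SVP in the gas phase for the fluoro member, -16.9 kcal/mol, and that for the chloro member, -17.6 kcal/mol, are about the same.

Last, a second pair of barriers: the barrier in electronic energy above the separated molecules at B3LYP-D3(BJ)/def2-SVP in the gas phase for the fluoro member, 16.2 kcal/mol, is higher than that for the chloro member, 14.0 kcal/mol.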